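B: What does it cost the radical carbon on this benzene ring to bond to its own allyl group?

A: Take the structures first: `O=C1CCCCCC[C@@H]1Cc1c(O)cc(C[C@@H]2C(CCCCCC2)=O)c(OC[CH:5]=[CH2:7])[c:3]1>>C1(CCCCCC[C@@H]1Cc1[c:3]2[CH2:7][CH:5]COc2c(cc1O)C[C@H]1CCCCCCC1=O)=O`.

B: Where is the radical centre?

A: On C3, the ring carbon that carries no hydrogen. One neighbour of C3 bears the oxygen of the allyl group. The other bears a methylene link to a cyclic ketone.

B: And the allyl group?

A: C7 is its terminal methylene and is doubly bonded to C5. C5 is joined to a methylene, that methylene to the oxygen, and the oxygen to the ring carbon next to C3, so a new ring closes through these atoms.

A: As drawn, the step is an attack of an aryl radical on an allyl group that makes a six-membered ring.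

B: Which bonds change?

A: One bond forms, C7-C3, and C7-C5 falls to a single bond. C5 carries the radical in the product. The hydroxyl group and both ketone rings appear unchanged on the two sides.

B: How far apart are C3 and C7 at the transition state, and what has become of the double bond?

A: The computed saddle point shows C7-C3 measuring 2.32 Å at the saddle point and C7-C5 measuring 1.34 Å in the transition state.

B: What are the lengths on either side?

A: The reactant has C7-C5 at 1.32 Å at the start of the path. The product has a C7-C5 separation of 1.49 Å at the product end and C7-C3 measuring 1.51 Å in the path's last minimum.

B: Now the energy. How high is the climb?

A: For the energies, barriers start from the minimum on the reactant side, in gas-phase free energy (1 atm, 298 K, low modes after Grimme). The geometries and energies were produced by OrbMol v2, a neural network potential. The calculation gives the closure a barrier of 7.1 kcal/mol. One starting conformer underlies the barrier.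

B: And where does the product lie?

A: Computed for this closure is a reaction energy of -35.4 kcal/mol between the path's two minima. The potential aims to copy ωB97M-V with def2-TZVPD.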